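Here is the step, drawn from start to end: `[RhH:4]<-1(<-[CH:3]([C@@]2(C)O[C@]3([C@@H](CC=C(C)[C@@H]3CC2)C)C)=[CH2:1]1)(<-[C-:2]#[O+])(<-[P](C(C)C)(C(C)C)C(C)C)<-[C-]#[O+]>>[Rh:4](<-[C-]#[O+])([C@H:3]([C@]1(O[C@@]2(C)[C@@H](CC=C([C@@H]2CC1)C)C)C)[CH3:1])(<-[P](C(C)C)(C(C)C)C(C)C)<-[C-:2]#[O+]`. Coordinates and energies rest on OrbMol v2, which is a neural network potential. Start at the far end of the organic ligand, at the ring alkene with its methyl group. That carbocycle is fused to a ring holding an oxygen, and the fusion carbon beside the oxygen bears a methyl group. Cross the oxygen and you reach a quaternary carbon with its own methyl group, and from that carbon the vinyl group C3 and C1 reaches out to Rh4. An arrow in the drawing shows a ligand atom that lends electrons to the metal, and arrows from neighbouring carbons stand for one side-on hold. Now read the metal itself, which also carries H4. The ligands of Rh4 at the start include triisopropylphosphine and two carbon monoxide ligands. Which alkene carbon takes H4, and which stays on the metal? In the drawing C1-H4 forms while Rh4-H4 and Rh4-C1 break. Carbon C3 keeps its tie to Rh4, and C1 ends as a methyl group on C3. What happens here is an insertion of an alkene into a rhodium-hydrogen bond that gives the branched alkyl. How does the alkene sit against the bond it enters? The alkene starts turned across the bond from Rh4 to H4 and must line up on the way. Do other arrangements around the metal come into this? Forms with the ligands rearranged were not computed. How far along is the hydrogen transfer at the top? At the outset Rh4-H4 is 1.55 Å, at the top 1.60 Å. C1-H4 passes from 1.66 Å at the top to 1.09 Å at the finish. Rh4-C1 is 2.22 Å at the top, and Rh4-C3 is 2.12 Å at the top. The angle C3-Rh4-H4 is 76° at the top, and the angle Rh4-H4-C1 measures 86° at the top. What happens to the alkene and to the carbonyl ligand labelled C2? At the top C3-C1 reads 1.43 Å; it is 1.39 Å at the outset and 1.53 Å at the finish. Rh4-C2 is 1.92 Å at the outset, 1.94 Å at the top and 1.88 Å at the finish. What does the step cost? OrbMol v2 aims to copy ωB97M-V/def2-TZVPD, and a small network taught at that level on similar steps corrected the electronic energies. The electronic energies contain no zero-point energy, while a hydrogen moves in this step. Gas-phase electronic energy is meant, measured from the starting minimum. The insertion climbs a 13.4 kcal/mol barrier. The barrier belongs to one starting conformer. The step ends 7.1 kcal/mol below its start, and the alkyl complex then faces a return barrier of 20.5 kcal/mol.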